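`[CH:5]1([C:2]([N:6]2[CH2:4]CC[C@H:3]2c2ccc(-c3cccc(c3)Cl)nc2)=[O:1])[CH2:7]CC1`

We begin with the rings: a chlorophenyl ring joined by a single bond to a pyridine, the pyridine joined to C3 of a pyrrolidine, and the pyrrolidine nitrogen N6 joined through the carbonyl carbon C2 to C5 of a cyclobutane.

`[CH:5]1([C:2]([N:6]2[CH2:4]CC[C@H:3]2c2ccc(-c3cccc(c3)Cl)nc2)=[O:1])[CH2:7]CC1`

We read the moving part as C2-N6, the bond from the carbonyl carbon to the pyrrolidine nitrogen. The motion is a rotation around the carbon-nitrogen bond in a tertiary amide. On the board we mark O1 on C2, then C3 and C4 as the pyrrolidine carbons on N6, and C7 as a cyclobutane carbon on C5. The origin of energies and geometries is OrbMol v2, a neural network potential.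

The forecaster began from the partial double bond between C2 and N6, held by donation from the nitrogen lone pair into the carbonyl, and reasoned that the barrier was mostly the resonance lost on turning. In the gas phase nothing around the molecule stabilised the more polar amide, and that argued for a lower barrier. The pyrrolidine ring was taken to give good overlap and a somewhat stronger amide bond than open-chain dimethyl analogues. Crowding then trimmed the estimate: with C4 beside O1, the branched carbon C3 and its pyridyl group pressed against C5, and twisting was judged to relieve part of that contact. The electron-poor pyridine was thought to weaken the donation a little further. At the saddle the forecaster pictured a pyramidalised nitrogen, its lone pair in the carbonyl plane, and C2-N6 stretched almost to a single bond.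

Now we read the calculation. The measure is gas-phase electronic energy, from the starting form. We find a saddle point 15.7 kcal/mol above the start. A single starting conformer underlies the barrier. The second minimum sits 1.0 kcal/mol above the first, which leaves 14.7 kcal/mol for the reverse step. For the barrier the forecast stood at 16.5 kcal/mol, 0.8 kcal/mol too high. The potential approximates ωB97M-V with def2-TZVPD.

We follow the atoms around the axis. In the form it leaves C4 stands on the side of O1, and in the form it reaches C3 does. In the form it leaves the torsion O1-C2-N6-C4 is about -5°, at the transition state 58°, in the form it reaches about 165°. At the saddle point the torsion angle O1-C2-N6-C3 comes to -58°; it is about 175° in the form it leaves and about 5° in the form it reaches. At the transition state C4 and C3 straddle the carbonyl plane and lean toward O1. C2-N6 goes from 1.36 Å through 1.45 Å at the transition state to 1.36 Å. For the axis at the transition state the guess, 1.45 Å, equals what was computed. At the saddle point the sum of the three bond angles at N6 comes to about 330°; it is 360° in the form it leaves and 358° in the form it reaches.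

Then we look across the carbonyl to the cyclobutane. In the form it leaves C2-C5 is 1.51 Å, at the transition state 1.49 Å, in the form it reaches 1.51 Å. C2-C5 turns as well on the way. The dihedral angle O1-C2-C5-C7 reads -113° at the saddle point, against about -75° in the form it leaves and about -90° in the form it reaches. Only one of the two paths over the top was computed.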